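Exam question: for the step `CCO[C:4]1=[CH:2][CH2:6][S:8][CH:9]=[CH:3]1>>CCO/[C:4]([CH:2]=[CH2:6])=[CH:3]/[CH:9]=[S:8]`, how high is the barrier, and how far does that number differ from one level of theory to the next when the structures stay the same?

The one bond that has to break is S8-C6, and no pair of atoms unbonded in the reactant has to be joined. The remaining changes lie in the drawn bonds of the ring. S8-C9 rises to a double bond, C6-C2 rises to a double bond and C4-C3 rises to a double bond, while C2-C4 drops to a single bond and C3-C9 drops to a single bond. The reactant has a ring of six atoms: C4, C2, C6, S8, C9 and C3. The ethoxy group stands on C4 at both ends of the step. In the product, C6 is a terminal methylene carbon and S8 is bonded to C9 alone.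

The step drawn here, read from left to right, is a six-electron ring opening of a 2H-thiopyran, in which the bond from sulfur to the saturated ring carbon breaks, to an open-chain thiocarbonyl compound with a cis middle double bond.

The saddle point and the minima on both sides were optimised at B3LYP-D3(BJ)/def2-SVP in the gas phase, and every other level is a single point on those geometries. Three questions are open. What does each change of level do to the barrier? How high is the barrier at each level? What reaction energy goes with each level?

The setting, unless another is named: electronic energy, B3LYP-D3(BJ)/def2-SVP, the gas phase, with a barrier measured from the reactant at its lowest located minimum.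

Begin with the shifts, and with the dispersion term of the geometries' own level: at B3LYP-D3(BJ)/def2-SVP, in electronic energy, the D3(BJ) dispersion term moves the barrier, counted from the reactant at its lowest located minimum, by 0.8 kcal/mol: the two values count as about the same. The next level changes functional and basis set at once: set against B3LYP-D3(BJ)/def2-SVP, M06-2X/6-31G(d)//B3LYP-D3(BJ)/def2-SVP raises the barrier, counted from the reactant at its lowest located minimum, by 6.1 kcal/mol; both barriers are in electronic energy in the gas phase. Keeping that functional and changing the basis set, set against B3LYP-D3(BJ)/def2-SVP, M06-2X/def2-TZVP//B3LYP-D3(BJ)/def2-SVP raises the barrier, counted from the reactant at its lowest located minimum, by 7.6 kcal/mol; both barriers are in electronic energy in the gas phase. Keeping that basis set and changing the functional, set against B3LYP-D3(BJ)/def2-SVP, PBE0-D3(BJ)/def2-TZVP//B3LYP-D3(BJ)/def2-SVP raises the barrier, counted from the reactant at its lowest located minimum, by 5.8 kcal/mol; both barriers are in electronic energy in the gas phase.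

Now the barriers themselves, in the same order. The geometries' own level has a barrier that comes to 21.0 kcal/mol above the reactant at its lowest located minimum, in electronic energy at B3LYP-D3(BJ)/def2-SVP in the gas phase. The same structures with the dispersion term removed carry a barrier that comes to 21.8 kcal/mol above the reactant at its lowest located minimum, in electronic energy at B3LYP/def2-SVP//B3LYP-D3(BJ)/def2-SVP in the gas phase. The next single point assigns the step a barrier that comes to 27.1 kcal/mol above the reactant at its lowest located minimum, in electronic energy at M06-2X/6-31G(d)//B3LYP-D3(BJ)/def2-SVP in the gas phase. With the change of basis set, the step has a barrier that comes to 28.6 kcal/mol above the reactant at its lowest located minimum, in electronic energy at M06-2X/def2-TZVP//B3LYP-D3(BJ)/def2-SVP in the gas phase. The last level in the series assigns it a barrier that comes to 26.8 kcal/mol above the reactant at its lowest located minimum, in electronic energy at PBE0-D3(BJ)/def2-TZVP//B3LYP-D3(BJ)/def2-SVP in the gas phase.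

The third question concerns the two minima alone, and the order of levels stays as it was. The geometries' own level assigns the step a reaction energy of 9.3 kcal/mol between the reactant and the product, each at its lowest located minimum, in electronic energy at B3LYP-D3(BJ)/def2-SVP in the gas phase. With the dispersion term removed, the step has a reaction energy of 7.5 kcal/mol between the reactant and the product, each at its lowest located minimum, in electronic energy at B3LYP/def2-SVP//B3LYP-D3(BJ)/def2-SVP in the gas phase. The next single point assigns it a reaction energy of 12.7 kcal/mol between the reactant and the product, each at its lowest located minimum, in electronic energy at M06-2X/6-31G(d)//B3LYP-D3(BJ)/def2-SVP in the gas phase. With the change of basis set, the calculation has a reaction energy of 13.6 kcal/mol between the reactant and the product, each at its lowest located minimum, in electronic energy at M06-2X/def2-TZVP//B3LYP-D3(BJ)/def2-SVP in the gas phase. The last level in the series assigns the step a reaction energy of 14.9 kcal/mol between the reactant and the product, each at its lowest located minimum, in electronic energy at PBE0-D3(BJ)/def2-TZVP//B3LYP-D3(BJ)/def2-SVP in the gas phase.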